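The trifluoromethyl member: `FC(F)(F)[C:9]([CH:4]=[C:2]=[O:7])=[O:1].C1C[C:3](=[O:5])C1>>FC(F)(F)[C:9]1=[CH:4][C:2](=[O:7])[O:5][C:3]2(CCC2)[O:1]1`

The formyl member: `O=C[C:9]([CH:4]=[C:2]=[O:7])=[O:1].C1C[C:3](=[O:5])C1>>O=C[C:9]1=[CH:4][C:2](=[O:7])[O:5][C:3]2(CCC2)[O:1]1`

The pair shown is made of two reactions of a single class: from left to right as drawn, a [4+2] cycloaddition of an alpha-oxoketene with a carbonyl compound to a 1,3-dioxin-4-one each time.

One change separates the two drawings: the trifluoromethyl member has a trifluoromethyl group on C9, and the formyl member has a formyl group there. Left-hand side, each time: two molecules. One is the ketene, with C2 doubly bonded to O7 and to C4, and C4 joined to the carbonyl carbon C9, which bears O1 and the varied group. The other is cyclobutanone, with its carbonyl pair C3 and O5. Right-hand side, each time: one molecule, with a six-membered ring sharing one carbon with a four-membered ring. On the right, C3 is that shared carbon, carrying O1 and O5. For both reactions, two bonds form, O1-C3 and C2-O5. No bond breaks outright. O1-C9 drops to a single bond, C4-C2 drops to a single bond, and C3-O5 drops to a single bond, while C9-C4 rises to a double bond. Where the varied group sits: on C9 on both sides, directly on an atom whose bonds change. On the right, C9 is a ring carbon.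

The structures of reactants and products were optimised once, at B3LYP-D3(BJ)/def2-SVP, and their harmonic frequencies come from that level too; the four reaction energies are computed at B3LYP-D3(BJ)/def2-SVP for the gas phase; two reaction energies within 1.0 kcal/mol of each other are too close to call; otherwise the more negative one is named as the lower; both reaction energies are defined alike: the difference between the separate, relaxed molecules of the two sides, with the left-hand side subtracted; the conditions behind a free energy are an ideal gas at 1 atm for each molecule, and 298.15 K; both reactions join two molecules into one; the entropy lost with the free motion of two molecules enters only the free energy, with a plus sign.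

Taken in electronic energy, the reaction energy is -29.9 kcal/mol in the trifluoromethyl member's case and -27.1 kcal/mol in the formyl member's; the trifluoromethyl member's reaction energy is the lower of the two, by 2.8 kcal/mol.

The reaction energies in free energy are -9.7 kcal/mol (the trifluoromethyl member) and -7.5 kcal/mol (the formyl member), so that the trifluoromethyl member lies 2.2 kcal/mol lower.

Run the formyl member's reaction forwards and the trifluoromethyl member's backwards, on paper: the energy of that exchange is the formyl member's reaction energy less the trifluoromethyl member's.

The trifluoromethyl member's reaction energy shifts by +20.2 kcal/mol between electronic energy and free energy; the formyl member's shifts by +19.6 kcal/mol; the difference was +2.8 kcal/mol and becomes +2.2 kcal/mol: a change of 0.6 kcal/mol.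

In this class, where 824 pairs of 468 reactions are counted, the median sizes are 19.7 kcal/mol for the shift of a reaction energy and 0.4 kcal/mol for the change of a difference; in eight pairs out of ten the change stays at 0.8 kcal/mol or less; of 551 pairs with a lower member in electronic energy, that member is still the lower in free energy in 498, the other one in 3, and the call is too close in 50; this pair was itself counted.

In the case of one more pair from this class, the difference in electronic energy is kept as the estimate in free energy, with 0.8 kcal/mol either way covering eight cases out of ten; the lower member stays the lower in 498 of 551 pairs that can be ranked; single reaction energies are shifted at least twice as much, 19.7 kcal/mol against 0.4 kcal/mol in the median; the 0.8 kcal/mol reflects how the differences scatter, not how accurate the harmonic treatment is.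

For this pair the rule is off by 0.6 kcal/mol, a miss within the 0.8 kcal/mol that covers eight pairs in ten; and the trifluoromethyl member keeps the lower reaction energy from electronic energy to free energy.

How often such an estimate holds was counted on some computed cases of the class; for further cases it may hold less often.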